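Which of the two ring openings of `CC(C)[C:5]1=[CH:4][C:1](=O)[C@@H:2]1[Si](C)(C)C`, the one to the E-alkene or the one to the Z-alkene, has the lower barrier?

The starting material is a four-membered ring with one carbonyl group and one double bond. The carbonyl carbon is C1. Next to it stands C2, which carries a hydrogen and the trimethylsilyl group. On its other side stands C4, which carries a hydrogen and is doubly bonded to C5. C5 carries the isopropyl group and closes the ring back to C2.

Both paths change the same bonds, as the E-alkene case shows: `CC(C)[C:5]1=[CH:4][C:1](=O)[C@@H:2]1[Si](C)(C)C>>CC(C)/[C:5]([CH:4]=[C:1]=O)=[CH:2]\[Si](C)(C)C`. C1-C2 breaks. C1-C4 rises to a double bond, and C1 ends up as the central carbon of a ketene. C5-C2 rises to a double bond as well, and C4-C5 drops to a single bond. The fork therefore lies in the geometry of the new alkene, and the two paths go by the names of their products. The E-alkene path leads to `CC(C)/C(C=C=O)=C\[Si](C)(C)C`, where the trimethylsilyl group stands cis to the isopropyl group and trans to the ketene arm. The Z-alkene path leads to `CC(C)/C(C=C=O)=C/[Si](C)(C)C`, where the trimethylsilyl group stands cis to the ketene arm.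

Before any calculation, the forecaster reasoned that the two paths would differ only in the sense of rotation at C2 during a conrotatory opening. It reasoned that the silyl group would swing outward on the E-alkene path and inward on the Z-alkene path. The forecaster argued that the low-lying antibonding orbital of the silicon-carbon bond would accept density from the breaking bond only in the inward geometry. It expected that the carbonyl at C1 would make this density more available. The forecaster also expected the cis relation of the silyl and isopropyl groups to count against the E-alkene path. The forecaster expected that the Z-alkene path would have the lower barrier, and it also guessed the size of the gap.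

Energies are given in electronic energy at ωB97M-V/def2-TZVP//B3LYP-D3(BJ)/def2-SVP in the gas phase, unless something else is named, and a barrier is counted from the reactant at its lowest located minimum. As to the two barriers, the blind forecast that the Z-alkene path would have the lower barrier holds: the barrier in electronic energy above the reactant at its lowest located minimum at ωB97M-V/def2-TZVP//B3LYP-D3(BJ)/def2-SVP in the gas phase on the Z-alkene path, 25.0 kcal/mol, is lower than that on the E-alkene path, 28.9 kcal/mol. The blind forecast of 2.5 kcal/mol for the gap by which the Z-alkene path would lie below the other, both barriers taken in electronic energy above the reactant at its lowest located minimum at ωB97M-V/def2-TZVP//B3LYP-D3(BJ)/def2-SVP in the gas phase, came out 1.4 kcal/mol too small, which counts as a hit. The Z-alkene path is favoured over the E-alkene path, of the paths computed, and the barrier in electronic energy above the reactant at its lowest located minimum at ωB97M-V/def2-TZVP//B3LYP-D3(BJ)/def2-SVP in the gas phase of the Z-alkene path lies 3.9 kcal/mol below that of the E-alkene path.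

What do the two transition states look like? The bond to follow is C1-C2, the one that breaks on both paths. Bond orders are Wiberg bond orders in the IAO basis, at B3LYP-D3(BJ)/def2-SVP. The share of its change in bond order that C1-C2 has made at the E-alkene transition state, 58%, and that at the Z-alkene transition state, 61%, are about the same. As for the position along each path, the E-alkene transition state is central, while the Z-alkene transition state is late.

Now the two products. The reaction energy in electronic energy between the separate, relaxed molecules of the two sides at ωB97M-V/def2-TZVP//B3LYP-D3(BJ)/def2-SVP in the gas phase on the E-alkene path, 2.8 kcal/mol, and that on the Z-alkene path, 3.3 kcal/mol, are about the same. For the method used to optimise the geometries, the barrier in electronic energy above the reactant at its lowest located minimum at B3LYP-D3(BJ)/def2-SVP in the gas phase on the Z-alkene path, 22.4 kcal/mol, is lower than that on the E-alkene path, 25.9 kcal/mol.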